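`C[C:4](=[CH2:9])[CH2:5][B-:6](C)(C)[N+:1](C)=[CH2:7]`

C9-C7 has to form and C5-B6 has to break. One new bond, one lost bond. I write the step down so I can check every atom: `C[C:4](=[CH2:9])[CH2:5][B-:6](C)(C)[N+:1](C)=[CH2:7]>>C[C:4]([CH2:9][CH2:7][N:1](C)[B:6](C)C)=[CH2:5]`. The step drawn here, read from left to right, is a transfer of the allyl group from boron to the imine carbon within the adduct of an allylborane with an imine, over a ring of six, giving an aminoborane.

I start on the left side. B6 carries two methyl groups, C5 and N1, and it bears the formal negative charge. N1 carries a methyl group, B6 and a double bond to C7, and it bears the formal positive charge. C5 is joined to C4. C4 carries a methyl group and a double bond to C9.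

Now the right side. C9 is bonded to C7. C5 has lost B6. Boron and nitrogen are both neutral, and B6 is still bonded to N1. C7 and C9 are now joined in a chain that ends at N1.

I take the remaining bonds one at a time. N1-C7 drops to a single bond. C9-C4 drops to a single bond. C4-C5 rises to a double bond. So the three carbons C5, C4 and C9 are the allyl group, held through C5 on the left and through C9 on the right.

I trace the loop of reacting atoms: C9, C7, N1, B6, C5, C4. That makes six, and I close it back to C9. In the calculation this ring is a boat at the transition state.

Before I walk the path, I fix my terms. Unless the sentence names something else, read every energy as electronic energy at B3LYP-D3(BJ)/def2-SVP in the gas phase and every barrier as measured from the minimum at the reactant end of the path. Bond orders are Wiberg bond orders in the IAO basis. The path has a single stage.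

Where does the transition state lie? The transition state is reached at 43% of the stretch of the path in which the bonds change. I look at C9-C7 and C5-B6 at that spot. At 43% of the stretch of the path in which the bonds change, the electronic energy at B3LYP-D3(BJ)/def2-SVP in the gas phase is 8.7 kcal/mol above the minimum at the reactant end of the path, with C9-C7 at 2.21 Å (bond order 0.38), C5-B6 at 1.94 Å (0.56).

How high is the climb to it? The calculation finds a barrier that comes to 8.7 kcal/mol in electronic energy above the minimum at the reactant end of the path at B3LYP-D3(BJ)/def2-SVP in the gas phase. Beside it stands a barrier that comes to 12.9 kcal/mol in electronic energy above the minimum at the reactant end of the path at ωB97M-V/def2-TZVP//B3LYP-D3(BJ)/def2-SVP in the gas phase.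

How far have the bond changes come at that saddle point? Judged by how far the bond changes have come at the transition state, 37% on average (under 40% early, over 60% late), the transition state is early; the per cent of the stretch says where it lies on the way, which is another measure.

Then I check C9-C7 and C5-B6 once more. At 97% of the stretch of the path in which the bonds change, the electronic energy at B3LYP-D3(BJ)/def2-SVP in the gas phase is 16.8 kcal/mol below the minimum at the reactant end of the path, with C9-C7 at 1.59 Å (bond order 0.94), C5-B6 at 2.66 Å (0.06). From the point at 97% of that stretch the energy has 12.3 kcal/mol yet to fall to the minimum at the product end of the path. The step has a -29.1 kcal/mol reaction energy in electronic energy between the minima at the two ends of the path at B3LYP-D3(BJ)/def2-SVP in the gas phase.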